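The question is how high the barrier of the step `N#C/[CH:8]=[CH:9]\[CH2:1][O:2][C:4](C(F)(F)F)=[NH:7]>>N#C[C@H:8]([CH:9]=[CH2:1])[NH:7][C:4](C(F)(F)F)=[O:2]` stands and what its transition state looks like.

The forecaster reasoned that the trifluoromethyl group and the cyano group would pull in opposite directions. As drawn, from left to right, this step is a [3,3]-sigmatropic rearrangement of an allylic imidate to an amide (the Overman type). In the reactant, O2 joins C4 to C1, C4 carries the trifluoromethyl group and a double bond to N7, C1 is bonded to C9, and C9 is doubly bonded to C8, which bears the cyano group. Six atoms, N7, C4, O2, C1, C9 and C8, make up the reacting ring. N7-C8 forms and O2-C1 breaks. C4-O2 rises to a double bond, N7-C4 drops to a single bond, C1-C9 rises to a double bond and C9-C8 drops to a single bond. In the product, C8 carries the cyano group, N7 and the vinyl group made of C9 and C1.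

The forecaster expected the trifluoromethyl group to make N7 a weaker nucleophile and so to slow the forming of N7-C8. The forecaster reasoned that the same group would also weaken the breaking carbon-oxygen bond. The forecaster argued that the cyano group would cost energy along the path because its conjugation with the alkene would be lost once C8 turned tetrahedral. The cyano group should also ease bond formation at C8 by stabilising negative character at that end of the allylic fragment. The forecaster concluded that the net barrier would lie somewhat above that of a plain allylic rearrangement of this type. The forecaster expected the progress of the two bonds to be fairly symmetric. The forming bond should be the longer of the two because a nitrogen-carbon bond would be longer than a carbon-oxygen bond at comparable progress. The forecaster reasoned that amide formation would release energy and that lost conjugation would cost some, so the structure should be neither early nor late but central.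

Now the height of the barrier. For the energies, unless something else is named, barriers are counted from the reactant at its lowest located minimum and given in electronic energy, in the gas phase, at ωB97M-V/def2-TZVP//B3LYP-D3(BJ)/def2-SVP. With the saddle point and the minima on both sides kept as optimised at B3LYP-D3(BJ)/def2-SVP, the barrier in electronic energy above the reactant at its lowest located minimum in the gas phase comes to 36.0 kcal/mol at B3LYP-D3(BJ)/def2-SVP, 34.5 kcal/mol at B3LYP-D3(BJ)/6-31G(d), 40.0 kcal/mol at PBE0-D3(BJ)/def2-SVP, 43.0 kcal/mol at ωB97X-D/def2-TZVP and 41.9 kcal/mol at ωB97M-V/def2-TZVP. The blind forecast of 28.0 kcal/mol for the barrier in electronic energy above the reactant at its lowest located minimum at ωB97M-V/def2-TZVP//B3LYP-D3(BJ)/def2-SVP in the gas phase turned out 13.9 kcal/mol too low. The step as a whole comes with a -11.4 kcal/mol reaction energy in electronic energy between the reactant and the product, each at its lowest located minimum at ωB97M-V/def2-TZVP//B3LYP-D3(BJ)/def2-SVP in the gas phase.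

Next comes the geometry of the saddle point, where the six reacting atoms lie in a chair. For the carbon-oxygen bond that opens, the calculation has O2-C1 at 1.43 Å at the reactant end of the path and O2-C1 at 2.01 Å at the transition state. The forecast of 2.05 Å for O2-C1 turned out 0.04 Å too long, which counts as a hit. On the nitrogen side, the new bond stands as N7-C8 at 1.46 Å at the product end of the path, and the optimised saddle point has N7-C8 at 2.17 Å at the transition state. The forecast of 2.15 Å for N7-C8 turned out 0.02 Å too short, which counts as a hit.

To describe the saddle point through its electrons, by bond order is meant the Wiberg bond order in the IAO basis, by charge the IAO charge, at B3LYP-D3(BJ)/def2-SVP. The atoms of the breaking bond come with these charges: O2 has a charge of -0.32 e on O2 at the reactant end of the path and a charge of -0.42 e on O2 at the transition state. For C1, the values are a charge of -0.05 e on C1 at the reactant end of the path and a charge of -0.10 e on C1 at the transition state. The two bonds that change as drawn show an N7-C8 bond order of 0.32 and an O2-C1 bond order of 0.35. Around the amide part of the ring stand a C4-O2 bond order of 1.41 and an N7-C4 bond order of 1.52. The three-carbon part has a C1-C9 bond order of 1.44 and a C9-C8 bond order of 1.42.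

How far have the bonds come? N7-C8 has made 33% of its change in bond order, and O2-C1 has made 62% of its change in bond order. At the transition state, N7-C8 is less advanced than O2-C1. By this measure, the progress of the two bonds is less symmetric than the forecaster expected. On average the two forming and breaking bonds stand at 47% of their change in bond order at the transition state. The saddle point has a synchronicity of 0.69 at the transition state. The path runs in one stage. The blind forecast that the transition state would be central holds: the saddle point is central.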